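So, let us begin with what the forecaster could see and what it could not. It had the structures, the bonds that change, the level and the medium in front of it, and it had none of the calculated numbers. We put the same thing on the board: `c1(Cl)cc(cc(c1Nc1sc(C[N:1](CCC(F)(F)F)Cc2ccccc2)c(C(F)(F)F)n1)Cl)Cl.[CH3:6][Cl:2]>>FC(F)(F)CC[N@+:1](Cc1ccccc1)(Cc1sc(Nc2c(Cl)cc(Cl)cc2Cl)nc1C(F)(F)F)[CH3:6].[Cl-:2]`. What happens here is a substitution of halide by a tertiary amine. In the drawing, N1 carries a trifluoropropyl chain, a benzyl group and a methylene arm to a thiazole ring, and that ring bears a trifluoromethyl group. C6 is the methyl carbon, bonded to Cl2 in the chloromethane. Two bonds change: N1-C6 forms and C6-Cl2 breaks.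

Let us walk through the forecaster's reasoning. The forecaster reasoned that two neutral partners would have to become an ion pair. It thought the trifluoropropyl chain, the electron-poor ring and the benzyl group would all draw density from the lone pair on N1. It concluded that the nitrogen would be a weaker nucleophile than that of a simple trialkylamine. It pictured the large polarizable framework and the methylene hydrogens beside N1 as help for the departing chloride. The forecaster assumed that these two effects would roughly cancel and leave a barrier near that of a small amine with chloromethane. The forecaster inferred that a weak nucleophile and the need for charge separation would call for a strongly stretched C6-Cl2 bond. It expected N1-C6 to be fairly advanced and to stay longer than a finished ammonium bond.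

Now we turn to the calculation. Both geometries and energies were produced by a neural network potential, OrbMol v2. The measure is gas-phase electronic energy, from the complex of the two partners, save where noted. For this step the calculation arrives at a 36.7 kcal/mol barrier. The blind forecast of 29.0 kcal/mol for the barrier lies 7.7 kcal/mol under the calculated value. A single initial conformer lies behind the barrier.

Next we ask how far each bond has changed. Charges and Wiberg bond orders stem from GFN2-xTB. The saddle point has an N1-C6 bond order of 0.42 at the saddle, beside a C6-Cl2 bond order of 0.50. Now the two partners. The substrate has given up charge at the saddle point, and the chloromethane has taken up charge at the transition state.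

Let us take the carbon-chlorine bond next. On the chloromethane side of the board we write C6-Cl2 measuring 1.78 Å at the path's start. The saddle point shows a C6-Cl2 length of 2.35 Å at the transition state. The forecast of 2.42 Å for C6-Cl2 is 0.07 Å longer than the calculated value.

The other changing bond is N1-C6. In the product we find N1-C6 measuring 1.50 Å at the path's end. The computed saddle point shows an N1-C6 distance of 1.91 Å in the transition state. The guess of 1.97 Å for N1-C6 is 0.06 Å longer than the calculated value. The potential mimics ωB97M-V with def2-TZVPD.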